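Three bonds have to change in `CC(C)(C)S(=O)(=O)[N:9]=[S@@:4](C)[CH2:5][CH3:2]>>[CH2:2]=[CH2:5].CC(C)(C)S(=O)(=O)[NH:9][S:4]C`: H2-N9 forms, while H2-C2 and C5-S4 break. The starting material is a single neutral molecule built around a sulfur atom, S4. That sulfur carries a methyl group, an ethyl group and a nitrogen, N9, and the drawing joins it to N9 by a double bond. The ethyl group hangs on S4 through its methylene carbon, C5; its other carbon, C2, is the methyl end and holds H2. N9 carries a sulfonyl group, and the sulfonyl sulfur in turn carries a tert-butyl group. Walk along the chain from the nitrogen and the reacting atoms run N9, S4, C5, C2, H2, with the nitrogen and the hydrogen at the two ends. S4 is drawn with a defined handedness in the starting material and with none in the product. Two molecules come out of the one. C2-C5 rises to a double bond, and these two carbons leave as ethene. In the other product N9 now bears the former H2, and S4, joined to N9 by a single bond, has the methyl group as its one carbon neighbour.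

We have computed 40 reactions of this reaction's class ourselves and counted them into a card (the numbers of one class's reactions, counted together); as drawn, each of them is a syn elimination of a sulfilimine over five centres, the nitrogen taking the beta hydrogen, giving an alkene and a sulfenamide; they all start from an N-acylsulfilimine with an ethyl group or a tert-butyl group on sulfur, or an N-sulfonylsulfilimine with an ethyl group or a tert-butyl group on sulfur. The level is ωB97M-V/def2-TZVP//B3LYP-D3(BJ)/def2-SVP in the gas phase, the energies are electronic, and a barrier counts from the minimum at the reactant end of the path. The card's median barrier is 33.9 kcal/mol, and eight of ten of its barriers lie between 30.0 kcal/mol and 35.7 kcal/mol. With each member left out in turn, the median of the others misses its barrier by 1.7 kcal/mol on the mean and comes within two kcal/mol for 70% of them. Left out in its turn, this reaction is given 33.7 kcal/mol. This reaction's barrier from the calculation itself is 34.3 kcal/mol. Among the card's barriers this one lies inside the span that holds eight of ten. The estimate stands 0.6 kcal/mol too low, which is smaller than the 1.7 kcal/mol that the card errs by on the mean. At the saddle point, eight of ten of the card's reactions show H2-N9 at 1.40 Å to 1.47 Å; estimate 1.43 Å, calculation 1.43 Å; eight of ten of the card's reactions show H2-C2 at 1.25 Å to 1.30 Å; estimate 1.28 Å, calculation 1.28 Å; eight of ten of the card's reactions show C5-S4 at 2.39 Å to 2.55 Å; estimate 2.41 Å, calculation 2.41 Å.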